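Which bonds change when these two partners close a ring, how high is the barrier, and does that height stay the same across the calculations?

Let us begin with the ring of atoms in which the bonds change: at the transition state the reacting atoms form a ring of five, and the reaction as drawn shows which atoms they are, `CC(C)/[CH:4]=[S+:8]/[O-:1].C[C:5](C(=O)C(F)(F)F)=[CH2:2]>>CC(C)[C@@H:4]1[S:8][O:1][CH2:2][C@@:5]1(C)C(=O)C(F)(F)F`. Take the sulfur partner. It offers a chain of three atoms, C4, S8 and O1. C4 carries an isopropyl group and one hydrogen and is doubly bonded to S8. S8 bears a formal positive charge, and O1, singly bonded to S8, bears a formal negative one. The other partner brings two atoms, C5 and C2, joined by a double bond. C2 is a plain methylene end, while C5 carries a methyl group and a trifluoroacetyl group. That ketone carbon has no label, and the trifluoromethyl group beside it stays as drawn.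

Three atoms plus two make five, so the ends of the chain meet the ends of the double bond. The product tells us how they pair: C4 is joined to C5, and O1 is joined to C2. So C4-C5 and O1-C2 are the two new bonds. C4-S8 drops to a single bond, and C5-C2 drops to a single bond as well. The product is a neutral five-membered ring, running C4, S8, O1, C2, C5 and back to C4, with stereocentres at C4 and C5. The saddle point for this step is exo, and in it the carbonyl of the trifluoroacetyl group is s-trans to the reacting C5-C2 double bond.

How high does it stand?

No structure was relaxed in a solvent: each number there rests on single points at the gas-phase geometries and is set against the gas phase; energies are electronic, at B3LYP-D3(BJ)/def2-SVP, the barrier counted from the complex of the two partners; 0.5 kcal/mol or less counts as about the same. The calculation gives this step a barrier of 11.4 kcal/mol in the gas phase. The conductor-like model raises the barrier by 0.5 kcal/mol in acetonitrile and raises it by 0.3 kcal/mol in toluene: both count as about the same as in the gas phase. SMD raises the barrier by 0.3 kcal/mol in acetonitrile and raises it by 0.2 kcal/mol in toluene: both count as about the same as in the gas phase. For each solvent the two continuum models, the conductor-like one and SMD, give barriers within 0.5 kcal/mol of each other. By charge is meant the IAO charge. The labelled atoms are C4, S8 and O1 of the sulfur partner and C5 and C2 of the ketone, and at them C4-C5 and O1-C2 form, C4-S8 and C5-C2 each drop to a single bond, and S8-O1 is drawn single on both sides. Signs aside, the labelled atoms bear 0.49 e less charge at the transition state than at the reactant end of the path. In every 100 steps computed alike whose labelled atoms bear over 0.10 e less charge, signs aside, at the transition state, acetonitrile in the conductor-like model lowers the barrier in 30, raises it in 35 and leaves it about the same in 35: this step belongs to the 35 with about the same barrier; in SMD acetonitrile leaves this step's barrier about the same. Oxidised sulfur needs a larger basis than def2-SVP. B3LYP-D3(BJ)/def2-SVP puts this step's gas-phase barrier too low: on the same geometries ωB97M-V/def2-TZVP gives 20.5 kcal/mol.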